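The question: in the step `O=[C:9]1[CH2:1][C:7](F)=[CH:8][C@@H:4](c2ccccc2)[O:3]1>>O=[C:9]=[O:3].F[C:7](=[CH2:1])/[CH:8]=[CH:4]/c1ccccc1`, which bonds change, in what sequence, and how high is the barrier?

Start with the groups on the reacting atoms. C4 carries a phenyl group and one hydrogen, and it is bonded to the ring oxygen O3 and to C8. C7 carries the fluorine and is joined by the ring double bond to C8. C1 is a methylene group that stands between C7 and the carbonyl carbon C9. C9 carries the carbonyl oxygen and is bonded to O3. The ring of the reactant `O=C1CC(F)=C[C@@H](c2ccccc2)O1` is six-membered.

The labels fix what has to happen. C1-C9 and C4-O3 break, which takes two bonds out of the ring and opens it at two places. O3-C9 rises to a double bond, so C9 leaves with both of its oxygens as `O=C=O`. C1-C7 rises to a double bond, C8-C4 rises to a double bond, and C7-C8 drops to a single bond. The four carbons C1, C7, C8 and C4 thus remain as the chain of the diene `[CH2:1]=[C:7](F)/[CH:8]=[CH:4]/c1ccccc1`, with the methylene end at C1, the fluorine on C7 and the phenyl group on C4.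

The step drawn here, read from left to right, is a retro-hetero-Diels-Alder loss of carbon dioxide from a 3,6-dihydro-2-pyranone to a diene.

From the structures, the forecaster reasoned that this was a pericyclic extrusion, so a single transition state should carry the whole change. It reasoned that C1-C9 would complete its cleavage past the saddle point, with no minimum on the way. The two breaking bonds would still differ. The forecaster argued that stretching C4-O3 would free a strongly stabilised benzylic and allylic carbon, and that the oxygen left behind would share developing negative charge with the carbonyl. The forecaster thought that breaking C1-C9 would bring little such stabilisation, so the carbon-oxygen bond should lead and the carbon-carbon bond should lag. The forecaster reasoned that forming carbon dioxide and a conjugated diene would release energy, which would keep the transition state from being late. Given the reorganisation required, the transition state should stand roughly midway. The forecaster concluded that this reorganisation would cost real energy and that the benzylic assistance should lower the cost somewhat, and it guessed its barrier from those two considerations.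

Now the calculation, starting with its conventions: unless something else is named, an energy here is an electronic energy at B3LYP-D3(BJ)/def2-SVP in the gas phase, and a barrier is counted from the minimum at the reactant end of the path. For the bonds, charges are IAO charges and bond orders are Wiberg bond orders in the IAO basis.

How many stages does the path have? The blind forecast that the path would run in one stage holds: the path has a single stage.

Where on that path is the highest point? The transition state lies at 53% of the stretch of the path in which the bonds change. The blind forecast that the transition state would be central holds: judged by how far the bond changes have come, the transition state is central.

At the transition state the two bonds to look at are the two that break, C1-C9 and C4-O3: 53% into the stretch of the path in which the bonds change, the electronic energy at B3LYP-D3(BJ)/def2-SVP in the gas phase stands at 27.8 kcal/mol above the minimum at the reactant end of the path; C1-C9 is 1.70 Å long (bond order 0.70), C4-O3 is 2.23 Å long (0.24).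

How high is the climb? The calculation finds a barrier in electronic energy above the minimum at the reactant end of the path at B3LYP-D3(BJ)/def2-SVP in the gas phase that comes to 27.8 kcal/mol. Beside it stands a barrier in electronic energy above the minimum at the reactant end of the path at ωB97M-V/def2-TZVP//B3LYP-D3(BJ)/def2-SVP in the gas phase that comes to 34.4 kcal/mol. On the height of the climb, the blind forecast of 34.0 kcal/mol for the barrier in electronic energy above the minimum at the reactant end of the path at B3LYP-D3(BJ)/def2-SVP in the gas phase lies 6.2 kcal/mol over the calculated value.

Do the two bonds break at one moment or one after the other? C4-O3 is further along than C1-C9 at the transition state. Over the whole stretch, C4-O3 reaches half of its change at 37% of the stretch of the path in which the bonds change, and C1-C9 reaches half of its change at 67% of that stretch. Turning to the sequence: the blind forecast that C4-O3 would change before C1-C9 along the path holds: along the path C1-C9 lags behind C4-O3.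

What remains of the two bonds on the far slope of the path? Beyond the transition state, the same pair are the ones to read: 97% into the stretch of the path in which the bonds change, the electronic energy at B3LYP-D3(BJ)/def2-SVP in the gas phase stands at 10.4 kcal/mol above the minimum at the reactant end of the path; C1-C9 is 2.37 Å long (bond order 0.09), C4-O3 is 2.50 Å long (0.02).

At 97% of that stretch the path is not yet at its end: the energy there lies 17.0 kcal/mol above the minimum at the product end of the path. The step has a -6.6 kcal/mol reaction energy in electronic energy between the minima at the two ends of the path at B3LYP-D3(BJ)/def2-SVP in the gas phase.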